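How far along its path does the saddle point of this step lie, and where does that place the step among the others of its class?

In `[CH:5]#[N+:3][CH2-:2].CC(C)N(C)[C:8]#[N:9]>>CC(C)N(C)[C:8]1=[N:9][CH2:2][N:3]=[CH:5]1`, C5 carries one hydrogen and is triply bonded to N3, which bears a positive formal charge and no hydrogen. C2, the methylene end on the other side of N3, carries two hydrogens and a negative formal charge. In the second molecule, C8 is the carbon of the cyano group, and its other neighbour is an amine nitrogen that holds a methyl group and an isopropyl group. N9, the nitrogen of the cyano group, bears nothing beyond its triple bond to C8.

The step drawn here, read from left to right, is a 1,3-dipolar cycloaddition of a nitrile ylide to a nitrile.

Two bonds form in this step, and they join the two molecules at both ends of each. C5-C8 forms between the hydrogen-bearing carbon of the ylide and the cyano carbon, a new carbon-carbon bond. C2-N9 forms between the methylene end and the cyano nitrogen, a new carbon-nitrogen bond. C8-N9 is a triple bond in the nitrile and a double bond in the product. Between N3 and C5 the product also has a double bond. No bond breaks as drawn, and every atom of both molecules is present in the product. The formal charges on N3 and C2 are absent from the product, which is drawn with none.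

The product holds a five-membered ring of three carbons, C2, C5 and C8, and two nitrogens, N3 and N9. C2 keeps its two hydrogens and now stands between N3 and N9. C5 keeps its hydrogen and stands between N3 and C8. C8 keeps the amine nitrogen, which hangs from the ring with its methyl group and its isopropyl group, and so the ring carbon bearing that amine nitrogen has C5 and N9 as its ring neighbours. The methyl group and the isopropyl group carry no bond that changes in this step.

Energies are electronic, at B3LYP-D3(BJ)/def2-SVP in the gas phase, counted from the complex of the two partners; how far a bond has come means the share made of its change in Wiberg bond order between the path's two ends. The barrier comes to 13.6 kcal/mol, the reaction energy to -60.6 kcal/mol. At the saddle point C5-C8 measures 2.38 Å (bond order 0.24) and C2-N9 measures 2.28 Å (bond order 0.23). There the two forming bonds have come 22% of their way on the mean; in its class, 32 steps computed alike, the median is 23% and eight of ten lie between 18% and 24%: this step lies inside that span. Cut in two at their median reaction energy, -57.0 kcal/mol, these steps part so: the more downhill half has its saddle points at a median of 22%, the other half at 24%: in this class the bonds have come less far at the saddle points of the more downhill steps; this step is of the more downhill half. Three classes computed alike, in the order of their median reaction energies, each with that median and with the median of how far the bonds have come at its saddle points: this step's class, 32 steps: -57.0 kcal/mol, 23%; a 1,3-shift of boron from carbon to oxygen in an alpha-boryl ketone, 59 steps: -13.4 kcal/mol, 52%; a 1,5-shift of an acyl group between the two oxygens of an enol ester of a 1,3-dicarbonyl compound, 183 steps: +0.3 kcal/mol, 50%. Within 5 points of the median of this step's class: there lie eight of ten or more of its steps, and so much a next step of the class has to allow for; less far the more downhill that next step is.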